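In the reactant `C=[C:7](C)[NH:1][CH:2](N)[NH2:9]` the carbon C2 carries three nitrogen substituents: N1, the amino nitrogen N9 and a further amino group. N1 bridges C2 and C7, and C7 is the substituted carbon of an alkene, bearing a methyl group and a terminal methylene group. The products are `[H]/[N:1]=[CH:2]/N` and `C=[C:7](C)[NH2:9]`. Setting the drawn structures side by side, C7-N9 forms, N1-C7 breaks, C2-N9 breaks, and C2-N1 rises to a double bond. No hydrogen changes its partner. The four reacting atoms C7, N1, C2 and N9 make up a four-membered ring at the saddle point.

From the structures alone, the forecaster expected a costly exchange, because overlap for the new bond should be poor in a four-centre arrangement while two bonds are loosened at once. The forecaster reasoned that positive character developing on C2 would be relieved by lone-pair donation from N1 and from the other amino group. It reasoned that C7 would accept N9 only reluctantly, since its pi system was thought to be partly delocalised and N1 was thought to be a poor leaving group from that carbon. The forecaster concluded that loss of N9 from C2 should be further along than its capture by C7, with both contacts of N9 expected to be long.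

The RGD1 data set gives the saddle point and the energies: electronic energies at B3LYP-D3/TZVP in the gas phase, each side as the set optimised it, each molecule on its own. Ours, on the set's geometries, are the bond orders (Wiberg, IAO basis) and the IAO charges, at B3LYP-D3(BJ)/def2-SVP. The set assigned the saddle point to this reaction with a trained classifier, and it reports no path followed from it at a DFT level.

The geometry of the four-membered ring comes next, and the calculation gives 1.59 Å for C7-N9 and 1.76 Å for N1-C7 and 1.64 Å for C2-N9 at the transition state. On the new bond: the forecast of 2.05 Å for C7-N9 came out 0.46 Å too long. On the bond from N9 to its old carbon: the forecast of 2.15 Å for C2-N9 came out 0.51 Å too long. How far has each bond come in bond order? For the bond to the alkene carbon, C7-N9 has made 68% of its change in bond order, and for the two breaking bonds, N1-C7 has made 47% of its change in bond order, and C2-N9 has made 29% of its change in bond order. On the two bonds of N9: the blind forecast that C2-N9 would be further along than C7-N9 at the transition state does not hold: C7-N9 is further along than C2-N9 at the transition state. Between C2 and N1 the calculation gives a C2-N1 bond order of 1.10 at the transition state. On where the saddle point lies between the two sides: this is a central transition state.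

How high is the climb? The calculation gives a barrier of 70.1 kcal/mol above the reactant. On this height: the blind forecast of 41.0 kcal/mol for the barrier came out 29.1 kcal/mol too low. The comparison of the two sides comes out as a 4.4 kcal/mol reaction energy. For the back reaction the calculation gives a 65.7 kcal/mol reverse barrier above the separate products.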